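The bonds to be made and broken can be read from `C[CH:8]=[C:2]=O.COC(C)=[C:9]=[O:6]>>CO/C(C)=[C:9]1\[C@@H:8](C)[C:2](=O)[O:6]1`. The step drawn here, read from left to right, is a [2+2] cycloaddition of two ketenes to a 4-alkylidene beta-lactone (the diketene type). Two bonds form, C8-C9 and C2-O6, and each of them links one molecule to the other. C8-C2 drops to a single bond, and C9-O6 drops to a single bond; both are drawn as double bonds of a ketene unit in the reactants. The molecule `C[CH:8]=[C:2]=O` is methylketene. Its ketene unit runs from C8 through C2 to an unlabelled oxygen; C8 bears a methyl group and a hydrogen, and C2 bears nothing beyond its two double bonds. The other molecule, `COC(C)=[C:9]=[O:6]`, is a ketene with two substituents. Its unit runs from an unlabelled carbon through C9 to O6, and that unlabelled carbon bears a methoxy group and a methyl group. C9 likewise bears nothing beyond its two double bonds, and O6 is terminal, bound to C9 alone. Of the four reacting atoms, the carbons C8 and C9 meet, and the carbon C2 meets the oxygen O6. One double bond of each ketene unit stays in place: C2 keeps its unlabelled oxygen as a carbonyl group, and C9 keeps its double bond to the carbon with the methoxy and methyl groups. What is new in `CO/C(C)=[C:9]1\[C@@H:8](C)[C:2](=O)[O:6]1` is a four-membered ring of C9, C8, C2 and O6, in which O6 bridges C2 and C9. C8 is now a stereocentre bearing C9, C2, its methyl group and its hydrogen, and the drawn structure also fixes the configuration about the exocyclic double bond at C9. Geometries from B3LYP-D3(BJ)/def2-SVP; on them electronic energies in the gas phase, barriers from the separated molecules. +2.8 kcal/mol: by so much this step's barrier moves from B3LYP-D3(BJ)/def2-SVP, 10.0 kcal/mol, to B3LYP-D3(BJ)/def2-TZVP, 12.8 kcal/mol. Eight of ten of the 266 steps of its class computed alike show a move between +1.2 kcal/mol and +3.4 kcal/mol, with a median of +2.5 kcal/mol: this step lies inside that span. What to allow for on a next step of this class computed alike: 1.3 kcal/mol around the barrier at B3LYP-D3(BJ)/def2-SVP with the class's median added, as in eight of ten or more of these steps. On this step itself 10.0 kcal/mol with the median added gives 12.5 kcal/mol, 0.3 kcal/mol from the 12.8 kcal/mol at B3LYP-D3(BJ)/def2-TZVP: within that allowance.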